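Groups around the reacting atoms first, all as drawn in `CC(C)C[C:2]1=[C:7](C)[N:1](C)[C:4](=[O:9])[C:8]1=O>>CC(C)C[C:2](/[C:7](C)=[N:1]/C)=[C:8]=O.[C-:4]#[O+:9]`: N1 carries a methyl group, C7 a methyl group, C2 an isobutyl chain, C4 the carbonyl oxygen O9, and C8 a carbonyl oxygen of its own.

As drawn, from left to right, this step is a loss of carbon monoxide from a pyrrole-2,3-dione to an imidoylketene.

The reactant's ring has five atoms, and N1 bonded to the carbonyl carbon C4 makes that edge of it an amide. C4 and C8 are bonded to each other, which puts the two carbonyl groups side by side, and the ring's one carbon-carbon double bond is C2-C7. Two bonds break: N1-C4 and C4-C8. Those two breaks take C4 out of the ring with O9 attached, as carbon monoxide, the second product. C4-O9 is drawn there as a triple bond, with a formal minus charge on C4 and a formal plus charge on O9. The other product is an open chain. In it, N1-C7 rises to a double bond, giving an imine, and C2-C7 drops to a single bond. C8-C2 rises to a double bond, and C8 is then double-bonded to C2 and to its oxygen, the ketene unit.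

The barriers told here are electronic energies, all at B3LYP-D3(BJ)/def2-SVP; a solvent model enters by single points alone, on the geometries optimised in the gas phase; as its zero a barrier has the reactant at its lowest located minimum. In the gas phase this step's barrier is 51.6 kcal/mol; in a conductor-like polarizable continuum model of acetonitrile it is 56.7 kcal/mol, a shift of +5.1 kcal/mol with the change of medium. With 245 steps of this class counted, a median shift of +5.1 kcal/mol is found, and a span of +4.0 kcal/mol to +6.0 kcal/mol for eight of ten; this step, itself counted, lies within that span. With a further step of the class in view, to get the barrier in the conductor-like model of acetonitrile, add 5.1 kcal/mol to the one in the gas phase, plus or minus 1.1 kcal/mol (so far does the span reach from its median); the margin is as wide as the shift scatters in the class and says nothing of a model's accuracy. For the step at hand, 51.6 kcal/mol plus 5.1 kcal/mol gives 56.7 kcal/mol, the very value computed in the conductor-like model of acetonitrile, to the tenth; the barrier in the gas phase, left as it is, lies 5.1 kcal/mol from the value computed in the conductor-like model of acetonitrile.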